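`N#C[C:6]1=[C:3](c2ccccc2Cl)[C@H:5]2O[C@@H:1]1[CH:9]=[CH:2]2`

Which bonds are made and broken among C1, C2, C3, C5, C6 and C9 in `N#C[C:6]1=[C:3](c2ccccc2Cl)[C@H:5]2O[C@@H:1]1[CH:9]=[CH:2]2>>N#C[C:6]#[C:3]c1ccccc1Cl.o1[cH:5][cH:2][cH:9][cH:1]1`?

The step drawn here, read from left to right, is a retro-Diels-Alder loss of an alkyne from a 7-oxanorbornadiene to a furan.

What is the reactant? `N#C[C:6]1=[C:3](c2ccccc2Cl)[C@@H:5]2[CH:2]=[CH:9][C@H:1]1O2` is a bicycle. A six-membered carbon ring runs through C1, C6, C3, C5, C2 and C9, and one oxygen atom bridges C1 and C5. That bridge closes two five-membered rings, one through C6 and C3, the other through C9 and C2.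

What sits at the reacting atoms? C1 and C5 each bear one hydrogen and the bridging oxygen. C6 and C3 share one of the two drawn carbon-carbon double bonds of the ring. C6 bears the cyano group, C3 bears the ortho-chlorophenyl group, and neither carries a hydrogen. C9 and C2 share the other double bond, and each bears one hydrogen.

Which bonds change? C5-C3 breaks and C1-C6 breaks. Both of these bonds join a carbon of the oxygen bridge to a carbon of the substituted double bond. No new bond joins atoms that stand apart in the reactant. The remaining changes are changes of order: C6-C3 rises to a triple bond, C5-C2 rises to a double bond, C9-C1 rises to a double bond, and C2-C9 drops to a single bond.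

What is new on the right? In `N#CC#Cc1ccccc1Cl` it is the triple bond, with the cyano group at one end and the ortho-chlorophenyl group at the other. In `c1ccoc1` it is the pair of double bonds flanking the oxygen in a separate five-membered ring, whose four carbons each bear one hydrogen.

Gas phase, electronic energies, barriers from the reactant at its lowest located minimum; the geometries come from B3LYP-D3(BJ)/def2-SVP.

From B3LYP/def2-SVP to B3LYP-D3(BJ)/def2-SVP this step's barrier goes from 31.6 kcal/mol to 32.6 kcal/mol: by +1.0 kcal/mol.

Over 193 steps of the class, computed alike, that change has a median of 0.0 kcal/mol; its middle eight tenths run from -0.5 kcal/mol to +0.7 kcal/mol: this step lies over the upper end of that span.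

The class's median move, 0.0 kcal/mol, is small: what counts on a next step of this class computed alike is the allowance: the barrier at B3LYP/def2-SVP with the median added came within 0.7 kcal/mol of the barrier at B3LYP-D3(BJ)/def2-SVP in eight of ten or more of these steps.

For this step the sum did not come within the allowance: 31.6 kcal/mol, 1.0 kcal/mol from its barrier at B3LYP-D3(BJ)/def2-SVP; taken as it is, the barrier at B3LYP/def2-SVP misses that at B3LYP-D3(BJ)/def2-SVP by 1.0 kcal/mol; this step is one of the 193 steps counted.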